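The bonds of this step change in a ring of six reacting atoms at the saddle point of `O=C[C:1]([CH:2]=[CH2:7])=[CH2:5].CC(=O)OC[CH:8]=[O:6]>>CC(=O)OC[C@@H:8]1[CH2:5][C:1](C=O)=[CH:2][CH2:7][O:6]1`. That ring runs through C1, C2, C7, O6, C8 and C5. In the diene `O=C[C:1]([CH:2]=[CH2:7])=[CH2:5]`, C1 carries the formyl group and is joined by a double bond to the methylene end C5 and by a single bond to C2, which is double-bonded to the second methylene end, C7. In the heterodienophile `CC(=O)OC[CH:8]=[O:6]`, C8 carries the acetoxymethyl group and is double-bonded to O6. As drawn, from left to right, this step is a hetero-Diels-Alder reaction of a diene with a heterodienophile. Which bonds must change on the way from these two molecules to the product? Two bonds form, C5-C8 and C7-O6. C5-C1 drops to a single bond, C2-C7 drops to a single bond, C8-O6 drops to a single bond, and C1-C2 rises to a double bond. The product `CC(=O)OC[C@@H:8]1[CH2:5][C:1](C=O)=[CH:2][CH2:7][O:6]1` is a six-membered ring holding one oxygen atom, O6, with the formyl group on C1 and the acetoxymethyl group on C8. The saddle point is endo, with acetoxymethyl as the reference group.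

The saddle point and the minima on both sides were optimised at B3LYP-D3(BJ)/def2-SVP, the geometry's own level. B3LYP/def2-SVP and ωB97X-D/def2-SVP are single points on those geometries. What does each of these two levels do to the barrier of this one saddle point? How high is the barrier at each of the three levels? And what reaction energy belongs to each? The level is B3LYP-D3(BJ)/def2-SVP in the gas phase, the energies are given in electronic energy and a barrier is counted from the separated molecules, unless something else is named. The shifts come first, one single-point level after the other. Set against B3LYP-D3(BJ)/def2-SVP, B3LYP/def2-SVP//B3LYP-D3(BJ)/def2-SVP raises the barrier, counted from the separated molecules, by 9.5 kcal/mol; both barriers are in electronic energy in the gas phase. Next, set against B3LYP-D3(BJ)/def2-SVP, ωB97X-D/def2-SVP//B3LYP-D3(BJ)/def2-SVP raises the barrier, counted from the separated molecules, by 4.1 kcal/mol; both barriers are in electronic energy in the gas phase. The barriers themselves remain, beginning from the geometry's own level and keeping the same order. With the saddle point and the minima on both sides kept as optimised at B3LYP-D3(BJ)/def2-SVP, the barrier in electronic energy above the separated molecules in the gas phase comes to 15.0 kcal/mol at B3LYP-D3(BJ)/def2-SVP, 24.5 kcal/mol at B3LYP/def2-SVP and 19.1 kcal/mol at ωB97X-D/def2-SVP.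

Now the reaction energies, in that order of levels. For the formation of the six-membered ring of the product, the calculation gives a reaction energy of -33.9 kcal/mol at B3LYP-D3(BJ)/def2-SVP in the gas phase, in electronic energy, between the separate, relaxed molecules of the two sides. Next in the order comes a reaction energy of -27.0 kcal/mol at B3LYP/def2-SVP//B3LYP-D3(BJ)/def2-SVP in the gas phase, in electronic energy, between the separate, relaxed molecules of the two sides. Last stands a reaction energy of -39.1 kcal/mol at ωB97X-D/def2-SVP//B3LYP-D3(BJ)/def2-SVP in the gas phase, in electronic energy, between the separate, relaxed molecules of the two sides.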